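`O=[N+]([O-])c1ccc(NCCNc2nc[c:5](-[n:6]3cnnn3)[c:3](-[c:8]3[c:1](Cl)cc(Cl)c[cH:2]3)[n:4]2)nc1`, molecule A, is the one to begin with. Read it from the nitro end: a nitro group sits on a pyridine ring, the ring carbon beside the pyridine nitrogen carries an amine, and an ethylene chain leads from that amine to a second amine on a pyrimidine ring. That pyrimidine holds a tetrazole ring through C5-N6, and its neighbouring atom C3 holds a dichlorophenyl ring through C3-C8, the bond we care about. Around C3-C8 of molecule A, N4 is bare, C5 bears an aryl ring, C2 bears a hydrogen and C1 bears a chlorine. The source of the coordinates and energies is a neural network potential, OrbMol v2.

Next comes `CC(C)(O)c1c[n:10](-[c:11]2ccc(-c3cccc(S(C)(=O)=O)c3)cc2)[c:13](-[c:15]2[c:9](Cl)ccc[c:12]2[Cl:14])[n:16]1`, molecule B. Begin at its methyl sulfone, which sits on a benzene ring joined to a second benzene ring. The far end of that second ring is C11, bonded to N10 of an imidazole. The imidazole also carries a tertiary alcohol on the carbon beside N16, and C13, between N10 and N16, holds a dichlorophenyl ring through C13-C15. Around C13-C15 of molecule B, C9 bears a chlorine, C12 bears a chlorine, N10 bears an aryl ring and N16 is bare.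

Last is `[O-][n+]1o[n:21][c:18](-[c:19]2[c:20](Cl)ccc[c:24]2[Cl:22])[c:17]1-[c:23]1c(Cl)cccc1Cl`, molecule C. Begin at the extra oxygen of its furoxan ring, step to the ring nitrogen that holds it, and go on to C17, which carries a dichlorophenyl ring through C17-C23. The next ring atom, C18, carries a second dichlorophenyl ring through C19-C18, and this is our axis. Of the four atoms beside the axis of molecule C, C20 bears a chlorine, C24 bears a chlorine, N21 is bare and C17 bears an aryl ring. Each shows the passage of two linked aromatic rings through one plane. How do the barriers rank?

Each passage has a pair of edges, and each edge sets an atom of one ring against an atom of the other. Take the pyrimidine case first. At the top of the barrier C5 of molecule A faces C2 and N4 faces C1. In the starting form the twist of one ring against the other of molecule A is about 50°, at the top of the barrier 2°, in the final form about 65°. Where C5 of molecule A passes C2, the nearest approach is N6···H2 at 2.16 Å. The group joined through C5-N6 of molecule A turns as well.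

Now the imidazole case, with its long biaryl arm. Going through the plane brings N10 of molecule B past C12 and N16 past C9. The twist about C13-C15 of molecule B is about 80° in the starting form, 6° at the top of the barrier and about 80° in the final form. On the edge where N10 of molecule B faces C12, the closest contact at the top of the barrier is C11···Cl14 at 2.86 Å. N10-C11 of molecule B turns as well on the way. The potential approximates ωB97M-V with def2-TZVPD.

The furoxan comes last, with its pair of dichlorophenyl rings on adjacent carbons. At the top of the barrier C24 of molecule C faces N21 and C20 faces C17. The twist of one ring against the other of molecule C is about 65° in the starting form, 0° at the top of the barrier and about 65° in the final form. One way over the top was computed in each molecule, and others may exist. On the edge where C24 of molecule C faces N21, the closest contact at the top of the barrier is Cl22···N21 at 2.72 Å. A turn about C17-C23 of molecule C comes with the motion.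

The zero is the starting form, with gas-phase electronic energy. The computation finds a climb of 8.1 kcal/mol to the saddle point for molecule A and a 17.4 kcal/mol barrier for molecule C. The third figure is a barrier of 25.0 kcal/mol for molecule B. A single starting conformer stands behind each barrier. The end of molecule A lies at 0.7 kcal/mol against the start, which counts as level. The end minus the start of molecule B is 0.1 kcal/mol, too little to call one the lower. Ranked by rising barrier: molecule A, molecule C, molecule B. End minus start of molecule C is 0.0 kcal/mol, too little to call one the lower. These are different molecules, so a gap in barrier need not come from the axis alone.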